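Look at the step as drawn, and begin with the groups that sit on the reacting atoms: `C[N+:5]([C-:7](c1ccc(C(F)(F)F)cc1)[CH:2]=[CH2:4])=[CH2:1]>>C[N:5]1[C:7](c2ccc(C(F)(F)F)cc2)=[CH:2][CH2:4][CH2:1]1`. The step drawn here, read from left to right, is a 1,5-electrocyclisation of a C-vinyl azomethine ylide.

Start at C7, the carbon with the formal negative charge. What does it bear? Three neighbours: N5, the vinyl carbon C2, and a phenyl ring with a trifluoromethyl group at its para position. C7 has no hydrogen. N5 carries the formal positive charge and also has three neighbours: a methyl group, C7, and C1, to which it is joined by a double bond. C1 is a methylene end with two hydrogens. On the other side of C7, C2 has one hydrogen and a double bond to C4, and C4 is a second methylene end. You can therefore read a chain of five atoms off the drawing: C1, N5, C7, C2, C4. The methyl group on N5 and the phenyl ring on C7 stand outside that chain.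

Which bonds change? C1-C4 forms, joining the two methylene ends. N5-C1 drops to a single bond. C2-C4 drops to a single bond. C7-C2 rises to a double bond.

What is new in the product? It has a five-membered ring of N5, C7, C2, C4 and C1, and it carries no formal charges. N5 is now a neutral ring nitrogen with its methyl group, and C7 holds the phenyl ring at the ring's double bond.

Barriers from the reactant at its lowest located minimum, in electronic energy, in the gas phase, on geometries optimised at B3LYP-D3(BJ)/def2-SVP. 10.8 kcal/mol at B3LYP-D3(BJ)/def2-SVP, 9.1 kcal/mol at ωB97M-V/def2-TZVP: this step's barrier moves by -1.7 kcal/mol between the two. That move has a median of -1.6 kcal/mol in its class (93 steps computed alike) and runs from -1.9 kcal/mol to -0.6 kcal/mol in eight of ten: this step lies inside that span. In eight of ten or more of these steps the class's median, added to the barrier at B3LYP-D3(BJ)/def2-SVP, gave the barrier at ωB97M-V/def2-TZVP to within 1.0 kcal/mol: on a next step of the class computed alike allow for that much. For this step the sum is 9.2 kcal/mol and the barrier at ωB97M-V/def2-TZVP 9.1 kcal/mol: 0.1 kcal/mol apart, within the allowance; taken as it is, the barrier at B3LYP-D3(BJ)/def2-SVP misses that at ωB97M-V/def2-TZVP by 1.7 kcal/mol; this step is one of the 93 steps counted.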